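Let us begin at the reactant end of the path, where nothing has started to change yet. What do you have in front of you? Two partners, an azide and an aldehyde that carries a carbon-carbon double bond, and here is the whole change, with labels on the reacting atoms: `C=C[N:1]=[N+:5]=[N-:3].CC/[CH:8]=[CH:4]/C=O>>C=C[N:1]1[N:5]=[N:3][C@H:8](CC)[C@H:4]1C=O`.

As drawn, from left to right, this step is a 1,3-dipolar cycloaddition of an azide to an alkene.

Take the partners one at a time. The azide is `C=C[N:1]=[N+:5]=[N-:3]`. Its three nitrogens form a chain: N1, then N5, then N3. As drawn, N5 carries the positive charge and N3 the negative one. What sits on that chain? N1 bears a vinyl group, two carbons joined by a double bond and ending in a methylene group. N3, at the other end of the chain, bears nothing at all.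

Now the second partner, `CC/[CH:8]=[CH:4]/C=O`. Its double bond joins C4 and C8, and it is drawn trans. Each of these two carbons has one hydrogen. C4 bears the aldehyde group, so the carbon-carbon double bond stands right next to the carbon-oxygen double bond. C8 bears the ethyl group.

Which atoms meet? Read it off the labels. N1-C4 is a new bond, and N3-C8 is a new bond, so two bonds form. Then look at what they are built from: N1-N5 drops to a single bond, and C4-C8 drops to a single bond.

What do you hold at the product end? The structure is `C=C[N:1]1[N:5]=[N:3][C@H:8](CC)[C@H:4]1C=O`. It has a ring of five atoms, running N1, N5, N3, C8, C4 and back to N1. The one double bond in that ring stands between N5 and N3, and the formal charges of the azide are gone. Every group has stayed where it was: the vinyl group on N1, the aldehyde group on C4, the ethyl group on C8. C4 and C8 each keep their one hydrogen, and both are now drawn as stereocentres.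

Between these two ends stands the transition state. In it the aldehyde's carbonyl group is s-trans to the reacting C4-C8 double bond, and at this saddle point the reacting atoms form a ring of five atoms. The calculation follows the path from there down to both ends. Where on that path does the saddle point lie?

At B3LYP-D3(BJ)/def2-SVP in the gas phase: electronic energies, counted from the complex of the two partners; a bond's progress is the share made of its change in Wiberg bond order between the path's two ends. The barrier comes to 19.2 kcal/mol, the reaction energy to -17.9 kcal/mol. At the saddle point N1-C4 measures 2.15 Å (bond order 0.31) and N3-C8 measures 2.05 Å (bond order 0.41). On the mean the two forming bonds have come 37% of their way at the saddle point; the 434 steps of its class computed alike show a median of 35%, eight of ten between 26% and 39%: this step lies inside that span. Cut in two at their median reaction energy, -21.0 kcal/mol, these steps part so: the more downhill half has its saddle points at a median of 34%, the other half at 37%: in this class the bonds have come less far at the saddle points of the more downhill steps; this step is of the less downhill half. Beside two other classes computed alike, from the most downhill on, each with its median reaction energy and the median of how far the bonds have come at its saddle points: a 1,3-dipolar cycloaddition of an azomethine imine to an alkene, 120 steps: -37.5 kcal/mol, 31%; this step's class, 434 steps: -21.0 kcal/mol, 35%; a loss of dinitrogen from a 2,5-disubstituted tetrazole to a nitrile imine, 74 steps: +20.4 kcal/mol, 68%.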